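`CC[C:4](CC)=[C:6]=O.CO[C:2]#[CH:8]>>CC[C:4]1(CC)[C:6](=O)[C:2](OC)=[CH:8]1`

`O=[C:6]=[C:4](F)F.CO[C:2]#[CH:8]>>CO[C:2]1=[CH:8][C:4](F)(F)[C:6]1=O`

As drawn, from left to right, either reaction is a [2+2] cycloaddition of a ketene with an alkyne to a cyclobutenone.

Both the ethyl member and the fluoro member use the same alkyne, methoxyacetylene: C2 carries the methoxy group, C8 carries a hydrogen, and the two are joined by a triple bond. Both also use a ketene, with C4 doubly bonded to C6 and C6 doubly bonded to an oxygen. The bond changes are the same in the two reactions. Two new bonds form: C4-C8 and C6-C2. C4-C6 drops to a single bond, and C2-C8 ends as a double bond. No bond breaks. The one thing that differs is what C4 carries: two ethyl groups in the ethyl member, two fluorine atoms in the fluoro member. These groups stand directly on a reacting atom, one that gains a bond, and they stay on it in the product. Each product is a four-membered ring. In that ring C6 is a ketone carbon next to C2, which keeps its methoxy group. C2 and C8 make up the ring's double bond, and C4, a saturated carbon bearing the pair of groups, lies between C8 and C6.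

No structure is optimised anew for the other kind of energy: geometries and harmonic frequencies are those of B3LYP-D3(BJ)/def2-SVP; at 1.0 kcal/mol or less a gap counts as too close to call; the level and the medium stay the same throughout: B3LYP-D3(BJ)/def2-SVP, in the gas phase; a barrier means, for both members, the height above the separated molecules; the free energies are for 298.15 K, each molecule taken as an ideal gas at 1 atm; the free energy, unlike the electronic energy, counts that two separate molecules give up free motion to reach one saddle point.

The barriers in electronic energy are 19.1 kcal/mol for the ethyl member and 2.8 kcal/mol for the fluoro member; the gap is 16.3 kcal/mol, and the lower barrier is the fluoro member's.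

In free energy the calculation gives 31.7 kcal/mol for the ethyl member and 14.6 kcal/mol for the fluoro member; between the two lies a gap of 17.1 kcal/mol, the fluoro member being the lower.

The change from electronic energy to free energy moves the ethyl member's barrier by +12.6 kcal/mol and the fluoro member's by +11.8 kcal/mol; the gap, the fluoro member's barrier less the ethyl member's, goes from -16.3 kcal/mol to -17.1 kcal/mol: a move of 0.8 kcal/mol.

Over 66 counted pairs, made of 59 reactions of this class, a barrier's move has a median size of 11.6 kcal/mol, a gap's move one of 1.0 kcal/mol, and eight of ten gaps move by no more than 1.9 kcal/mol; the order that is called in electronic energy, in 57 pairs, stands in free energy in 51, is turned round in none and is too close to call in 6; this pair is among those counted.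

Should a further pair of this class come up, the estimate of the gap in free energy is the gap in electronic energy, to within 1.9 kcal/mol in eight cases of ten; a barrier by itself moves by 11.6 kcal/mol in the median, at least twice as far as a gap (1.0 kcal/mol); these numbers are on the change of the kind of energy alone, not on how true the harmonic treatment is.

This pair's own move of the gap, 0.8 kcal/mol, lies within the 1.9 kcal/mol that covers eight cases of ten; the fluoro member has the lower barrier in electronic energy and in free energy alike: the order holds.

How often such an estimate holds was counted on some computed cases of the class; for further cases it may hold less often.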